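Start with what the drawing alone can guarantee. In `CCC[C@@H:5](C)/[CH:7]=[CH:6]\[CH:8]=[CH2:3]` the saturated carbon C5 carries H5, a methyl group and a propyl group, and it is joined to C7. C7 is double-bonded to C6, C6 is joined to C8, and C8 is double-bonded to C3, the methylene end of the chain.

What has to happen is fixed as well, in `CCC[C@@H:5](C)/[CH:7]=[CH:6]\[CH:8]=[CH2:3]>>CCC/[C:5](C)=[CH:7]\[CH:6]=[CH:8]/[CH3:3]`. H5-C5 breaks and H5-C3 forms. C5-C7 rises to a double bond and C6-C8 rises to a double bond. C7-C6 drops to a single bond and C8-C3 drops to a single bond.

Is there a fork at all, then? The second starting structure, `[CH2:3]=[CH:8]/[CH:6]=[CH:7]\[C@@H:5](C)CCC`, has the opposite configuration at C5, and the list of changing bonds is the same. The two starting structures are mirror images, and either enantiomer can take either path. The paths have to be told apart by name and by product. The ZZ-alkenes path leads to `[CH3:3]/[CH:8]=[CH:6]\[CH:7]=[C:5](\C)CCC`, with the propyl group cis to C6 on the new C5-C7 double bond. The EZ-alkenes path leads to `[CH3:3]/[CH:8]=[CH:6]\[CH:7]=[C:5](/C)CCC`, with the propyl group trans to C6.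

What would a reader of the structures look for before any energy is known? The forecaster reasoned that one group on C5 would lie inward at the transition state, against the methylene end and the migrating hydrogen. The forecaster reasoned that the group ending cis to C6 would be that inward one. That would be the propyl group on the ZZ-alkenes path and the methyl group on the EZ-alkenes path. The forecaster thought that a propyl chain would be worse placed there than a methyl group. The forecaster expected that the EZ-alkenes path would have the lower barrier.

The level is ωB97M-V/def2-TZVP//B3LYP-D3(BJ)/def2-SVP in the gas phase and the energies are given in electronic energy, unless something else is named; a barrier is counted from the reactant at its lowest located minimum. The blind forecast that the EZ-alkenes path would have the lower barrier does not hold: the barrier in electronic energy above the reactant at its lowest located minimum at ωB97M-V/def2-TZVP//B3LYP-D3(BJ)/def2-SVP in the gas phase on the ZZ-alkenes path, 40.6 kcal/mol, and that on the EZ-alkenes path, 40.3 kcal/mol, are about the same.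

How wide is the gap, exactly? In the calculation, the barrier in electronic energy above the reactant at its lowest located minimum at ωB97M-V/def2-TZVP//B3LYP-D3(BJ)/def2-SVP in the gas phase of the EZ-alkenes path and that of the ZZ-alkenes path lie 0.3 kcal/mol apart, which counts as about the same. Does that gap let one path be named? The EZ-alkenes path and the ZZ-alkenes path lie too close to name a winner.

What, then, do the two transition states look like? The test is where H5 stands between C5 and C3, and any word on progress or charge needs its convention. The bond orders are of Wiberg's kind, in the IAO basis and the charges are IAO charges, at B3LYP-D3(BJ)/def2-SVP. The computed saddle points can now speak to the question. H5-C3 at the ZZ-alkenes transition state, 1.43 Å, and H5-C5, 1.44 Å, are about the same, and at the ZZ-alkenes transition state, H5-C5 and H5-C3 are about equally far along. The other path gets the same scrutiny. H5-C3 at the EZ-alkenes transition state, 1.43 Å, and H5-C5, 1.44 Å, are about the same, and at the EZ-alkenes transition state, H5-C5 and H5-C3 are about equally far along.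

How far along the path do these points stand? The transition state is central in both paths. And the charges on H5, C5 and C3? The two paths are about the same in the H5-C3 distance, the H5-C5 distance, the charge on H5, the charge on C5 and the charge on C3, all at the transition state.

A sceptic still wants the end points checked. The reaction energy in electronic energy between the separate, relaxed molecules of the two sides at ωB97M-V/def2-TZVP//B3LYP-D3(BJ)/def2-SVP in the gas phase on the ZZ-alkenes path, -3.1 kcal/mol, and that on the EZ-alkenes path, -3.2 kcal/mol, are about the same. Last comes the barrier at the level of the geometries. The barrier in electronic energy above the reactant at its lowest located minimum at B3LYP-D3(BJ)/def2-SVP in the gas phase on the ZZ-alkenes path, 36.8 kcal/mol, and that on the EZ-alkenes path, 36.5 kcal/mol, are about the same.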